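Question: what happens, bond by bond and in energy, along the step `C[C:8](=[CH2:9])[O:1][CH2:3][C:5]#[C:7]c1cccc(Cl)c1>>C[C:8]([CH2:9][C:7](c1cccc(Cl)c1)=[C:5]=[CH2:3])=[O:1]`?

Answer. C8 carries a methyl group, is double-bonded to the methylene end C9, and holds the ether oxygen O1 by a single bond. O1 is joined to the methylene carbon C3, C3 is joined to C5, and C5 is triple-bonded to C7. C7 carries an aryl ring with a chlorine in the meta position. The chain C9, C8, O1, C3, C5, C7 has C9 and C7 at its ends, and at the transition state these reacting atoms form a ring of six atoms. In the step C9-C7 forms and O1-C3 breaks. C8-O1 rises to a double bond, C9-C8 drops to a single bond, C3-C5 rises to a double bond, and C5-C7 drops from a triple to a double bond. The drawn product holds a ketone at C8 and an allene across C3, C5 and C7.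

The step drawn here, read from left to right, is a propargyl Claisen-type [3,3]-sigmatropic rearrangement to an allene.

From the structures one would expect a single transition state with both bonds changing at once, and the path should run in one stage with no intermediate. The forecaster reasoned that turning an enol ether and an alkyne into a ketone and an allene would release much energy, and it expected an early transition state. The forecaster expected O1-C3 to change before C9-C7, because cleaving the ether linkage should be easier than forcing C9 onto the alkyne end. The forecaster judged that the aryl ring on C7 would lower the barrier somewhat, and the meta chlorine should matter little.

For the numbers that follow, here the level is B3LYP-D3(BJ)/def2-SVP in the gas phase, energies are told in electronic energy and a barrier is measured from the minimum at the reactant end of the path, save where something else is named. In the same way, by bond order is meant the Wiberg bond order in the IAO basis, by charge the IAO charge.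

Where does the transition state lie? The transition state is reached at 40% of the stretch of the path in which the bonds change. The blind forecast that the transition state would be early does not hold: early or late is judged here by the bond orders: on average the two forming and breaking bonds have come 40% of their way at the transition state (early under 40%, late over 60%), which makes it central; the place on the way, in per cent of the stretch, is a second measure. For C9-C7 and O1-C3, at 40% of the stretch of the path in which the bonds change, the electronic energy at B3LYP-D3(BJ)/def2-SVP in the gas phase is 25.6 kcal/mol above the minimum at the reactant end of the path, with C9-C7 at 2.20 Å (bond order 0.34), O1-C3 at 1.81 Å (0.51).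

How high is the climb? The calculation gives a barrier that comes to 30.0 kcal/mol above the minimum at the reactant end of the path, in electronic energy at ωB97M-V/def2-TZVP//B3LYP-D3(BJ)/def2-SVP in the gas phase. Beside it stands a barrier that comes to 25.6 kcal/mol above the minimum at the reactant end of the path, in electronic energy at B3LYP-D3(BJ)/def2-SVP in the gas phase. The blind forecast of 28.0 kcal/mol for the barrier in electronic energy above the minimum at the reactant end of the path at B3LYP-D3(BJ)/def2-SVP in the gas phase lies 2.4 kcal/mol over the calculated value.

As for the shape of the profile, the blind forecast that the path would run in one stage holds: along the path the bonds change in one stage. Which of C9-C7 and O1-C3 changes first along the path? The forecast that O1-C3 would change before C9-C7 along the path has the numbers leaning its way: the bond orders at the transition state put O1-C3 ahead, though the lead is not wide enough on every measure for a firm call.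

Turning again to C9-C7 and O1-C3, at 99% of the stretch of the path in which the bonds change, the electronic energy at B3LYP-D3(BJ)/def2-SVP in the gas phase is 5.8 kcal/mol below the minimum at the reactant end of the path, with C9-C7 at 1.58 Å (bond order 0.92), O1-C3 at 2.40 Å (0.04). The point at 99% of that stretch is not the path's end: its energy stands 19.3 kcal/mol above the minimum at the product end of the path. The whole step has a reaction energy that comes to -25.1 kcal/mol between the minima at the two ends of the path, in electronic energy at B3LYP-D3(BJ)/def2-SVP in the gas phase.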